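`C[C@H:7]1[S:4][CH:9]=[C:1]1c1ccc(C(F)(F)F)cc1`

The one bond that has to be broken is S4-C7, in the reaction `C[C@H:7]1[S:4][CH:9]=[C:1]1c1ccc(C(F)(F)F)cc1>>C/[CH:7]=[C:1](\c1ccc(C(F)(F)F)cc1)[CH:9]=[S:4]`. As drawn, from left to right, this step is a four-electron ring opening of a 2H-thiete.

The reactant is a four-membered ring of S4, C7, C1 and C9, and C9-C1 is the one double bond in that ring. S4 carries two single bonds, one to C7 and one to C9, and bears no hydrogen. C7 is a saturated ring carbon with a methyl group and one hydrogen on it; it is a stereocentre, drawn as a single enantiomer. C9 bears one hydrogen. C1 bears no hydrogen: outside the ring it carries a phenyl group with a trifluoromethyl group in the para position. With S4-C7 broken, the ring is open and the product is an acyclic unsaturated thioaldehyde, an isomer of the reactant. S4-C9 rises to a double bond, which makes S4 a terminal sulfur and C9 the thioaldehyde carbon. C1-C7 rises to a double bond, and C9-C1 drops to a single bond. C7 now bears the methyl group and its hydrogen on an alkene carbon and has ceased to be a stereocentre. C1 now bears the aryl group and the thioaldehyde carbon on the other end of that alkene. The new carbon-carbon double bond is drawn with the methyl group cis to the aryl group and trans to the thioaldehyde carbon.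

In this class one molecule passes through the saddle point; its barriers here are measured from the reactant at its lowest located minimum, at B3LYP-D3(BJ)/def2-SVP, on that level's own geometries and harmonic frequencies, the gas ideal at 1 atm, 298.15 K. To the electronic barrier are added the changes in zero-point energy and thermal enthalpy and the entropy term, which is minus the temperature times the change in entropy. This step's barrier: 22.5 kcal/mol in electronic energy, 21.3 kcal/mol in free energy; the correction is -1.2 kcal/mol. The corrections of 106 counted steps of the class have a median of -1.2 kcal/mol; four fifths lie from -1.9 kcal/mol to -0.5 kcal/mol; the step told here lies inside that range. To estimate a further step of this class, take 1.2 kcal/mol off its electronic barrier and expect to be within 0.7 kcal/mol, as for at least four in five counted steps. 22.5 kcal/mol less 1.2 kcal/mol leaves 21.3 kcal/mol; computed: 21.3 kcal/mol; the gap, 0.0 kcal/mol, lies inside the margin.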